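In the step `O=[c:5]1[o:2][n:7][c:8]([CH2:1]c2cc(F)cc(F)c2)[o:3]1>>O=[C:5]=[O:2].Fc1cc(F)cc([CH2:1][N:7]=[C:8]=[O:3])c1`, the ring carbon C8 of the reactant carries a methylene group, C1, and C1 in turn carries a phenyl ring with a fluorine atom on each meta position. As drawn, from left to right, this step is a loss of carbon dioxide from a dioxazolone to an isocyanate (the Lossen type). The ring of the dioxazolone has five members, three of them heteroatoms: two oxygens and one nitrogen. C5 is bonded to O2 and O3 and also bears a carbonyl oxygen outside the ring, O2 is bonded to N7, and N7 and O3 are both bonded to C8. N7 carries no substituent outside the ring, and C8 has the methylene carbon C1 as its sole substituent. The product side consists of two separate molecules. One is carbon dioxide, in which C5 stands between O2 and the carbonyl oxygen of the reactant. The other is the isocyanate, an open chain that runs from the fluorinated phenyl ring through C1 to N7, then to C8 and on to the terminal oxygen O3. The one new bond is C1-N7. Three bonds are gone: C1-C8, N7-O2 and C5-O3. The methylene carbon C1, with its ring, passes from C8 to N7, and C8 is left bonded to N7 and O3 alone. C8-O3 rises to a double bond. O2-C5 also rises to a double bond. Each reaction energy is taken between the separate, relaxed molecules of the two sides; the comparison is of electronic energies in the gas phase; both levels are run on one set of geometries, from B3LYP-D3(BJ)/def2-SVP. At B3LYP/def2-SVP this step's reaction energy is -42.9 kcal/mol; at B3LYP-D3(BJ)/def2-SVP it is -39.1 kcal/mol, a shift of +3.8 kcal/mol. For this class (256 counted steps), the median shift is +3.5 kcal/mol and eight of ten fall between +3.2 kcal/mol and +4.2 kcal/mol; this step, one of those counted, lies inside that span. Given a further step of the class, add 3.5 kcal/mol to its reaction energy at B3LYP/def2-SVP to estimate the one at B3LYP-D3(BJ)/def2-SVP, usually to within 0.7 kcal/mol (how far that span reaches from its median); the margin tells how well the one level can stand in for the other in this class, not how accurate either is. For this step the rule yields -42.9 kcal/mol plus 3.5 kcal/mol, that is -39.4 kcal/mol; the value computed at B3LYP-D3(BJ)/def2-SVP is -39.1 kcal/mol; the difference, 0.3 kcal/mol, is inside the margin.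

How often such an estimate holds was counted on some computed cases of the class; for further cases it may hold less often.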